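Two bonds have to break in `O=C(C(F)(F)F)[C@@H:4]1[CH2:2][C@@H:10]2[CH:7]=[CH:11][C@H:5]1[CH:6]=[CH:3]2>>O=C(C(F)(F)F)[CH:4]=[CH2:2].[cH:10]1[cH:7][cH:11][cH:5][cH:6][cH:3]1`: C10-C2 and C5-C4. No new bond between separate atoms has to form. C4-C2 rises to a double bond. C4 keeps the carbonyl group with its trifluoromethyl group. The atoms C10, C7, C11, C5, C6 and C3 stay joined in one six-membered ring, which leaves as benzene. The step drawn here, read from left to right, is a retro-Diels-Alder loss of an alkene from a bicyclooctadiene to an arene.

What has to be known before anything can be claimed about this step? How high is the saddle point between the bicyclic reactant and the two products? And does that height remain one number when the kind of energy is changed? A height quoted with no kind of energy and no zero answers nothing yet, so the convention comes before the number. The level is ωB97M-V/def2-TZVP//B3LYP-D3(BJ)/def2-SVP in the gas phase and the energies are given in electronic energy, unless something else is named; a barrier is counted from the reactant at its lowest located minimum. On that footing, the calculation assigns the step a 26.8 kcal/mol barrier in electronic energy above the reactant at its lowest located minimum at ωB97M-V/def2-TZVP//B3LYP-D3(BJ)/def2-SVP in the gas phase.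

That figure belongs to a motionless molecule, and the sceptic's next demand is the vibrational ground state. What does the zero-point energy do to the climb? With it included, the saddle point stands at a 24.9 kcal/mol barrier in electronic energy with zero-point energy above the reactant at its lowest located minimum at ωB97M-V/def2-TZVP//B3LYP-D3(BJ)/def2-SVP in the gas phase. Checked as a separate correction, going from electronic energy to electronic energy with zero-point energy at B3LYP-D3(BJ)/def2-SVP in the gas phase lowers the barrier, counted from the reactant at its lowest located minimum, by 2.0 kcal/mol.

Heat is the next thing to ask about. The enthalpy of activation is the heat content of the saddle point minus that of the reactant, with vibrational and thermal energy included. For this step the calculation arrives at a 25.1 kcal/mol barrier in enthalpy above the reactant at its lowest located minimum at ωB97M-V/def2-TZVP//B3LYP-D3(BJ)/def2-SVP in the gas phase. Checked in the same way, going from electronic energy to enthalpy at B3LYP-D3(BJ)/def2-SVP in the gas phase lowers the barrier, counted from the reactant at its lowest located minimum, by 1.7 kcal/mol.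

What remains once free energy is taken? The computed answer is a 24.6 kcal/mol barrier in free energy (harmonic, 1 atm) above the reactant at its lowest located minimum at ωB97M-V/def2-TZVP//B3LYP-D3(BJ)/def2-SVP in the gas phase. As a correction, going from electronic energy to free energy (harmonic, 1 atm) at B3LYP-D3(BJ)/def2-SVP in the gas phase lowers the barrier, counted from the reactant at its lowest located minimum, by 2.3 kcal/mol.

Can the harmonic treatment of the low modes be trusted here? Treating those modes after Grimme yields a 24.6 kcal/mol barrier in free energy (low modes after Grimme, 1 atm) above the reactant at its lowest located minimum at ωB97M-V/def2-TZVP//B3LYP-D3(BJ)/def2-SVP in the gas phase.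

And what of the standard state? Changing it yields a 24.6 kcal/mol barrier in free energy (harmonic, 1 M) above the reactant at its lowest located minimum at ωB97M-V/def2-TZVP//B3LYP-D3(BJ)/def2-SVP in the gas phase. Changing both treatments yields a 24.6 kcal/mol barrier in free energy (low modes after Grimme, 1 M) above the reactant at its lowest located minimum at ωB97M-V/def2-TZVP//B3LYP-D3(BJ)/def2-SVP in the gas phase.

Where does the step lead? The geometry level has a reaction energy of -12.5 kcal/mol in electronic energy between the minima at the two ends of the path at B3LYP-D3(BJ)/def2-SVP in the gas phase. The step has a reaction energy of -5.6 kcal/mol in electronic energy between the minima at the two ends of the path at ωB97M-V/def2-TZVP//B3LYP-D3(BJ)/def2-SVP in the gas phase.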